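The one group beyond hydrogen on the reacting atoms of `C[C@@H:1]1[CH:6]=[CH:3][O:4]1>>C/[CH:1]=[CH:6]/[CH:3]=[O:4]` is a methyl group, on C1. The step drawn here, read from left to right, is a four-electron ring opening of a 2H-oxete.

What does the ring hold? Its four atoms run C1, C6, C3, O4 and back to C1, so the oxygen O4 bridges the two ends of a three-carbon chain. C3 and C6 carry one hydrogen each and share the one double bond of the ring, which places O4 directly on an alkene carbon, C3. C1 is the saturated ring carbon. It bears the methyl group and one hydrogen besides its ring neighbours O4 and C6, four different substituents, and the drawing fixes its configuration as a stereocentre.

Which bonds change? O4-C1 breaks, and this is the one bond that breaks; the ring opens there. C3-C6 drops to a single bond. O4-C3 rises to a double bond, and C6-C1 rises to a double bond. No new connection appears between atoms that were apart in the reactant. No hydrogen moves: C1, C6 and C3 each keep the one they hold, and the methyl group stays on C1. One molecule enters and one leaves, with the same atoms.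

What is new in `C/[CH:1]=[CH:6]/[CH:3]=[O:4]`? It has no ring. Its chain ends in an aldehyde group, with C3 carrying O4 as a carbonyl oxygen, and O4 is bonded to no other atom. C1 is now an alkene carbon, so the stereocentre is gone; the drawing gives the C6-C1 double bond a trans arrangement, with the methyl group and C3 on opposite sides.

Both barriers count from the reactant at its lowest located minimum, at B3LYP-D3(BJ)/def2-SVP in the gas phase, with geometries and harmonic frequencies of that level; in this class one molecule passes through the saddle point. Added here is the change in zero-point energy, the energy that a molecule's vibrations keep even at absolute zero. In electronic energy 23.0 kcal/mol, with zero-point energy 21.1 kcal/mol: this reaction's correction comes to -1.9 kcal/mol. 212 reactions counted for the class: a median correction of -1.8 kcal/mol, four in five between -2.0 kcal/mol and -1.3 kcal/mol. A margin of 0.5 kcal/mol around the electronic barrier less 1.8 kcal/mol took in at least four in five of these reactions: keep it for a further reaction. Here: 21.2 kcal/mol with the median correction, 21.1 kcal/mol by the calculation: 0.1 kcal/mol apart, inside the margin.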